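`[O:6]=[CH2:3].C#C[O:5][C:4]#C`

Which bonds have to be made and broken at C3, O6, O5 and C4 in `[O:6]=[CH2:3].C#C[O:5][C:4]#C>>C#C[O:5][CH2:3][O:6][C:4]#C`? The bonds that change in this step: two carbon-oxygen bonds form, a carbon-oxygen bond breaks and a carbon-oxygen double bond becomes a single bond; the members of its class, steps that start from two molecules, drawn from a public data set and recomputed here, share this pattern. The class takes in which changing bonds share an atom and leaves out all else in a structure; in size the members go up to 10 non-hydrogen atoms.

What are the two molecules? `[O:6]=[CH2:3]` is formaldehyde, the simplest carbonyl compound: C3 carries two hydrogens and a double bond to O6, and O6 carries no other substituent. `C#C[O:5][C:4]#C` is an ether with two ethynyl groups. O5 is bonded to C4 and to the inner carbon of the other ethynyl group, which bears no label. C4 is an alkyne carbon, tied by a triple bond to a terminal carbon with one hydrogen.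

What happens at each reacting atom? C3-O5 forms, joining the ether oxygen to the carbonyl carbon. O6-C4 forms, joining the carbonyl oxygen to the alkyne carbon. O5-C4 breaks, and C3-O6 drops to a single bond. At the saddle point the reacting atoms C3, O5, C4 and O6 make a ring of four atoms.

What is new in the product? In `C#C[O:5][CH2:3][O:6][C:4]#C`, C3 is a methylene carbon that bears both O5 and O6. The ethynyl group of C4 now stands on O6, and each oxygen carries one ethynyl group.

On geometries from B3LYP-D3(BJ)/def2-SVP throughout: electronic energies in the gas phase, with barriers from the separated molecules. 52.4 kcal/mol at B3LYP-D3(BJ)/def2-SVP, 58.2 kcal/mol at ωB97M-V/def2-TZVP: this step's barrier moves by +5.8 kcal/mol between the two. The 102 steps of its class computed alike show +2.9 kcal/mol in the median for that change, eight of ten between +1.4 kcal/mol and +4.6 kcal/mol: this step lies over the upper end of that span. The barrier at ωB97M-V/def2-TZVP of a next step computed alike is estimated by its barrier at B3LYP-D3(BJ)/def2-SVP with the class's median added, give or take 1.7 kcal/mol: the sum lay that near in eight of ten or more of the steps counted. If nothing is added, this step's barrier at B3LYP-D3(BJ)/def2-SVP is 5.8 kcal/mol off the one at ωB97M-V/def2-TZVP; once the median is added the distance is 2.9 kcal/mol (the sum: 55.3 kcal/mol): outside the allowance. This step is itself among the 102 steps counted.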